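`CC(=O)O[C:3]1=[C:1](C)[CH2:5][O:9][C:2](=O)[CH2:6]1`

Notes to self, read off the drawing. The ring double bond is C3-C1: C3 carries the acetoxy group through its ester oxygen, and C1 carries a methyl group. Next to these two sit methylene carbons, C6 on C3 and C5 on C1. C5 is bound to the ring oxygen O9, and C6 is bound to the carbonyl carbon C2.

The step as drawn: `CC(=O)O[C:3]1=[C:1](C)[CH2:5][O:9][C:2](=O)[CH2:6]1>>CC(=O)O[C:3]([C:1](C)=[CH2:5])=[CH2:6].O=[C:2]=[O:9]`.

As drawn, from left to right, this step is a retro-hetero-Diels-Alder loss of carbon dioxide from a 3,6-dihydro-2-pyranone to a diene.

Reactant again, slowly, since the labels are easy to mix up. Going round the ring from C3 gives C3, C1, C5, O9, C2, C6 and back to C3: a six-membered ring of five carbons and one oxygen, a cyclic ester with O9 as its ring oxygen. C2 holds the second oxygen of that ester as a carbonyl outside the ring. The acetoxy group and the methyl group stay on their carbons throughout, with the bonds inside them unchanged.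

Now the bookkeeping, six bonds in all. Two ring bonds break, C6-C2 and C5-O9. These are the two links that tie the C2 and O9 pair to the carbon chain. C6-C3 rises to a double bond, C1-C5 rises to a double bond, and O9-C2 rises to a double bond, while C3-C1 drops to a single bond.

What is new on the product side: the ring is gone, and C2 now bears two double bonds to oxygen in `O=C=O`. The open chain is the diene `[CH2:5]=[C:1](C)[C:3](=[CH2:6])OC(C)=O`, with C6 and C5 as its two methylene ends.

In this class one molecule passes through the saddle point; level, geometries and harmonic frequencies: B3LYP-D3(BJ)/def2-SVP, gas phase; both barriers count from the reactant at its lowest located minimum. Added here is the change in zero-point energy, the energy that a molecule's vibrations keep even at absolute zero. A correction of -2.5 kcal/mol leads from 39.4 kcal/mol in electronic energy to 36.9 kcal/mol with zero-point energy. 491 reactions of the class are counted: their median correction is -2.5 kcal/mol, and four of five run from -2.8 kcal/mol to -2.1 kcal/mol. Among these reactions a correction of -2.5 kcal/mol brought the electronic barrier to the one with zero-point energy, within a margin of 0.4 kcal/mol, in at least four cases in five. Here: 39.4 kcal/mol less 2.5 kcal/mol leaves 36.9 kcal/mol, against 36.9 kcal/mol computed: 0.0 kcal/mol apart, inside the margin.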